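`Fc1c(F)c(F)c([C@@H:7]2[CH:9]=[CH:5][CH2:1]2)c(F)c1F>>Fc1c(F)c(F)c(/[CH:7]=[CH:9]/[CH:5]=[CH2:1])c(F)c1F`

`c1ccc(C[C@H:7]2[CH:9]=[CH:5][CH2:1]2)cc1>>c1ccc(C/[CH:7]=[CH:9]/[CH:5]=[CH2:1])cc1`

Taken from left to right as drawn, the one reaction is an electrocyclic ring opening of a cyclobutene and so is the other.

The single change between the two structures is the group on C7: a pentafluorophenyl group in the pentafluorophenyl member, a benzyl group in the benzyl member. The drawing of the reacting part reads the same for both, so I take it once. On the left-hand side of each reaction stands a four-membered carbon ring with one double bond, and the group hangs on one of its two saturated ring carbons. On the right-hand side stands an open chain of four carbons with two double bonds, with the group at one end and a methylene end at the other. Going round the ring on the left, C7 is bonded to C9, C9 to C5, C5 to C1 and C1 back to C7. C7-C1 breaks, and the ring is open. C7-C9 rises to a double bond, C5-C1 rises to a double bond, and C9-C5 drops to a single bond.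

Now the group itself, on both sides of the arrow. In the pentafluorophenyl member a ring carbon of the group is bonded straight to C7, an atom whose bonds change, and the five fluorine atoms sit on the other carbons of that ring. In the benzyl member a methylene carbon is bonded to C7 and carries the phenyl ring, which stands one carbon away from that atom.

Two reaction energies within 1.0 kcal/mol of each other are too close to call; otherwise the more negative one is named as the lower; reactants and products keep their gas-phase structures, and the solvent model is applied to these in a single-point calculation; the reaction energies compared are electronic ones, from the single level B3LYP-D3(BJ)/def2-SVP; one definition serves both members: right-hand side less left-hand side, taken between the reactant and the product, each at its lowest located minimum. The pentafluorophenyl member's reaction energy in the gas phase amounts to -17.0 kcal/mol, the benzyl member's to -12.9 kcal/mol: the pentafluorophenyl member is lower in reaction energy by 4.1 kcal/mol. In a conductor-like polarizable continuum model of acetonitrile the reaction energy of the pentafluorophenyl member is -17.2 kcal/mol and that of the benzyl member -13.7 kcal/mol; the two differ by 3.5 kcal/mol, with the pentafluorophenyl member the lower. The difference, the benzyl member's reaction energy less the pentafluorophenyl member's, is itself a reaction energy: that of a formal exchange, the benzyl member's reaction run forwards and the pentafluorophenyl member's run backwards. Putting the conductor-like model of acetonitrile in place of the gas phase shifts the pentafluorophenyl member's reaction energy by -0.2 kcal/mol and the benzyl member's by -0.8 kcal/mol; the difference between the two changes by 0.6 kcal/mol, from +4.1 kcal/mol to +3.5 kcal/mol. For this class the count runs over 177 pairs, which draw on 120 reactions: a reaction energy shifts by 0.6 kcal/mol in the median, a difference by 0.3 kcal/mol (sizes only); eight in ten differences change by 0.7 kcal/mol at most; a lower member is named in the gas phase in 114 pairs; in the conductor-like model of acetonitrile that member stays lower in 107, gives way in none, and the call is too close in 7; this pair was itself counted. If the pair is a new one of this class, take the difference in the conductor-like model of acetonitrile to be its value in the gas phase: within 0.7 kcal/mol of that value eight times out of ten; in 107 of the 114 ranked pairs the lower member stays the same; for a single reaction energy the median shift is 0.6 kcal/mol, two times the difference's 0.3 kcal/mol or more; whether the continuum model is right in itself, these counts do not say. Carried over unchanged, this pair's difference would be off by 0.6 kcal/mol, within the 0.7 kcal/mol allowed; in the gas phase as in the conductor-like model of acetonitrile, the lower reaction energy belongs to the pentafluorophenyl member.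

How often such an estimate holds was counted on some computed cases of the class; for further cases it may hold less often.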